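`[N-:4]=[N+:3]=[O:1].Fc1cc(F)cc(C[C:5]#[CH:2])c1>>Fc1cc(F)cc(C[c:5]2[n:4][n:3][o:1][cH:2]2)c1`

`[N-:4]=[N+:3]=[O:1].c1ccc(CC[C:5]#[CH:2])cc1>>c1ccc(CC[c:5]2[n:4][n:3][o:1][cH:2]2)cc1`

The pair shown is made of two reactions of a single class: each time, from left to right as drawn, a 1,3-dipolar cycloaddition of nitrous oxide to an alkyne.

Swap one group and you have the other reaction: the methylene carbon on the alkyne carries a 3,5-difluorophenyl ring in the 3,5-difluorophenyl member and a benzyl group in the benzyl member. Each left-hand side holds two molecules, nitrous oxide and a terminal alkyne. Nitrous oxide is the open chain N4, N3, O1, drawn with a negative charge on N4 and a positive charge on N3. The alkyne has its triple bond between C2 and C5; C2 carries the hydrogen, and C5 carries the methylene carbon. Each right-hand side holds one molecule, built around a five-membered ring of O1, N3, N4, C5 and C2. That ring has two bonds that the left-hand side lacks: O1-C2 and N4-C5. No pair of atoms comes apart. O1-N3, N3-N4 and C2-C5 all stay as ring bonds, but the double bond drawn at O1-N3 is gone, as are the triple bond at C2-C5 and both formal charges. On both sides the changed group stands one methylene carbon away from C5, and on the right-hand side it lies outside the ring.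

Gas phase and electronic energy are common to the four reaction energies; right-hand side less left-hand side, taken between the separate, relaxed molecules of the two sides: that is either member's reaction energy; which member has the lower, that is the more negative, reaction energy is said only for differences above 1.0 kcal/mol; reactants and products keep the structures optimised at B3LYP-D3(BJ)/def2-SVP, at whichever level their energy is computed. For the reaction energy at B3LYP-D3(BJ)/def2-SVP the calculation returns -44.7 kcal/mol for the 3,5-difluorophenyl member and -46.0 kcal/mol for the benzyl member: a difference of 1.3 kcal/mol, and the benzyl member lies lower. The 3,5-difluorophenyl member has a reaction energy of -45.3 kcal/mol at ωB97M-V/def2-TZVP, the benzyl member one of -46.5 kcal/mol: a difference of 1.2 kcal/mol, and the benzyl member lies lower. Subtracting the 3,5-difluorophenyl member's reaction energy from the benzyl member's gives the energy of a formal exchange: the benzyl member's reaction forwards, the 3,5-difluorophenyl member's backwards. From B3LYP-D3(BJ)/def2-SVP to ωB97M-V/def2-TZVP, -0.6 kcal/mol is the shift of the 3,5-difluorophenyl member's reaction energy and -0.5 kcal/mol that of the benzyl member's; with its sign, the difference is -1.3 kcal/mol before and -1.2 kcal/mol after the change, 0.1 kcal/mol apart. The count for this class covers 30 pairs built from 31 reactions: signs aside, the median is 0.4 kcal/mol for a reaction energy's shift and 0.3 kcal/mol for a difference's change, and 0.6 kcal/mol bounds the change in eight pairs out of ten; a lower member is named at B3LYP-D3(BJ)/def2-SVP in 13 pairs; at ωB97M-V/def2-TZVP that member stays lower in 11, gives way in none, and the call is too close in 2; this pair is one of the pairs counted for the class. If a further pair from the class is to be judged, the difference at B3LYP-D3(BJ)/def2-SVP serves as the estimate at ωB97M-V/def2-TZVP, to within 0.6 kcal/mol eight times out of ten; the ranking is kept in 11 of 13 ranked pairs; single reaction energies are shifted more, but less than twice as much: 0.4 kcal/mol against 0.3 kcal/mol in the median; whether either level is right in itself, these counts do not say. The rule, applied to this pair, misses by 0.1 kcal/mol, within the 0.6 kcal/mol allowed; the ranking is the same both times: the benzyl member lies lower at B3LYP-D3(BJ)/def2-SVP and at ωB97M-V/def2-TZVP.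

How often such an estimate holds was counted on some computed cases of the class; for further cases it may hold less often.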